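Exam question: which bonds change in the step `CC[CH:7]=[N+:5]=[N-:8].COC[C:2](C)=[S:1]>>CC[C@H:7]1[N:5]=[N:8][C@:2](C)(COC)[S:1]1`, what does its transition state look like, and what does the step cost in energy?

Two bonds have to form, C7-S1 and N8-C2, and no bond is drawn as breaking. C7-N5 drops to a single bond, and S1-C2 drops to a single bond. The step drawn here, read from left to right, is a 1,3-dipolar cycloaddition of a diazo compound to a thiocarbonyl group. Partner A is `CC[CH:7]=[N+:5]=[N-:8]`, which bears N5, C7 and N8, and partner B is `COC[C:2](C)=[S:1]`, which bears S1 and C2. C7 carries an ethyl group and a hydrogen, and C2 carries a methyl group and a methoxymethyl group. The product holds a ring of five atoms: C7, N5, N8, C2 and S1. Two questions are open. Does one new bond run ahead of the other, and how far toward the product does the saddle point lie?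

Charges are IAO charges and bond orders are Wiberg bond orders in the IAO basis, at B3LYP-D3(BJ)/def2-SVP. The optimised saddle point, with a single imaginary frequency of 295i cm-1, has C7-S1 at 2.52 Å and N8-C2 at 2.27 Å at the transition state. The finished ring has C7-S1 at 1.84 Å at the product end of the path and N8-C2 at 1.47 Å. The bond order of C7-S1 at the transition state, 0.29, and that of N8-C2, 0.29, are about the same. C7-S1 and N8-C2 are about equally far along at the transition state, and along the path C7-S1 and N8-C2 change together. On average the two forming bonds stand at 28% of their change in bond order at the transition state, and the saddle point is early. In the calculation, the path runs in one stage.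

Which partner gives electrons as the new bonds form? Among the frontier orbitals, the gap from the HOMO of partner B to the LUMO of partner A at B3LYP-D3(BJ)/def2-SVP, 4.7 eV, is larger than the gap from the HOMO of partner A to the LUMO of partner B at B3LYP-D3(BJ)/def2-SVP, 3.6 eV. The atoms of the new bonds speak as well. On partner A, the path takes C7 with a charge of -0.22 e at the reactant end of the path to C7 with a charge of -0.11 e at the transition state. On partner B, it takes S1 with a charge of -0.10 e at the reactant end of the path to S1 with a charge of -0.15 e at the transition state.

How high is the climb, and what does it take to bend each partner into shape? Unless something else is named, an energy here is a free energy (harmonic, 1 M) at ωB97M-V/def2-TZVP on geometries from B3LYP-D3(BJ)/def2-SVP in the gas phase and a barrier is counted from the separated molecules. The calculation gives a barrier of 15.1 kcal/mol at ωB97M-V/def2-TZVP//B3LYP-D3(BJ)/def2-SVP in the gas phase, in free energy (harmonic, 1 M), above the separated molecules. As for the bending, the electronic distortion energy of partner A at B3LYP-D3(BJ)/def2-SVP in the gas phase, 11.8 kcal/mol, is larger than that of partner B, 6.0 kcal/mol. Against that cost stands an electronic interaction energy of -18.4 kcal/mol between the two distorted partners at the transition state at B3LYP-D3(BJ)/def2-SVP in the gas phase. The computed step ends with a reaction energy of -22.7 kcal/mol at ωB97M-V/def2-TZVP//B3LYP-D3(BJ)/def2-SVP in the gas phase, in free energy (harmonic, 1 M), between the separate, relaxed molecules of the two sides.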